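`C/[N+:1]([O-:8])=[CH:9]/c1cccc(C#N)c1.[CH2:2]=[S:4]`

Five atoms make up the ring in which the bonds change: N1, O8, C2, S4 and C9. The reaction as drawn is `C/[N+:1]([O-:8])=[CH:9]/c1cccc(C#N)c1.[CH2:2]=[S:4]>>C[N:1]1[O:8][CH2:2][S:4][C@@H:9]1c1cccc(C#N)c1`. The step drawn here, read from left to right, is a 1,3-dipolar cycloaddition of a nitrone to a thiocarbonyl group.

Start on the left side. In the nitrone, N1 carries a methyl group and a formal positive charge. It is bonded to O8, which carries a formal negative charge, and it is joined to C9 by a double bond. C9 holds one hydrogen and an aryl ring that bears a cyano group. In the thiocarbonyl partner, C2 is a methylene end, joined to S4 by a double bond. On the right side, N1, O8, C2, S4 and C9 are closed into one ring. The methyl group stays on N1, the aryl ring stays on C9, and C9 is now a stereocentre.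

Two bonds form, C9-S4 and O8-C2. C9-N1 drops to a single bond, and S4-C2 drops to a single bond. The drawing leaves open how high the step climbs and where on the path its transition state lies. Unless something else is named, barriers are counted from the complex of the two partners and given in electronic energy, in the gas phase, at B3LYP-D3(BJ)/def2-SVP. Charges are IAO charges and bond orders are Wiberg bond orders in the IAO basis.

Where on the path does the transition state lie? The transition state is reached at 39% of the stretch of the path in which the bonds change. The pairs of atoms to look at there are C9 with S4 and O8 with C2. The point at 39% of the stretch of the path in which the bonds change has an electronic energy at B3LYP-D3(BJ)/def2-SVP in the gas phase of 3.2 kcal/mol above the complex of the two partners, with 2.58 Å for C9-S4 (bond order 0.27), 1.95 Å for O8-C2 (0.44).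

How high is the barrier of this step? The calculation gives a 3.2 kcal/mol barrier above the complex of the two partners, in electronic energy at B3LYP-D3(BJ)/def2-SVP in the gas phase. Beside it stands a 4.0 kcal/mol barrier above the complex of the two partners, in electronic energy at ωB97M-V/def2-TZVP//B3LYP-D3(BJ)/def2-SVP in the gas phase.

Is this transition state early or late? At the transition state the two forming bonds stand, on average, at 33% of their change in bond order; under 40% counts as early and over 60% as late, so it is early; the per cent of the stretch measures something else, the place on the way. Along the path the bonds change in one stage.

The eye now goes back to C9-S4 and O8-C2, the two bonds that close the ring. What lengths and bond orders do they have toward the close of the stretch in which the bonds change? The point at 98% of the stretch of the path in which the bonds change has an electronic energy at B3LYP-D3(BJ)/def2-SVP in the gas phase of 13.2 kcal/mol below the complex of the two partners, with 1.97 Å for C9-S4 (bond order 0.84), 1.45 Å for O8-C2 (0.93). At 98% of that stretch the path is not yet at its end: the energy there lies 2.4 kcal/mol above the minimum at the product end of the path. The step has a reaction energy of -15.6 kcal/mol between the minima at the two ends of the path, in electronic energy at B3LYP-D3(BJ)/def2-SVP in the gas phase.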